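I start with what is drawn. One partner is `[H]/N=[C:9](\C)[NH2:5]`. Its carbon C9 carries a methyl group, an imine nitrogen with one hydrogen, and the amino nitrogen N5. The other partner is `N[CH:2]=[O:4]`. Its carbon C2 carries one hydrogen, an amino group, and the doubly bonded oxygen O4. The product is `[H]/N=[C:9](\C)[O:4][CH:2](N)[NH2:5]`.

Now I compare both sides. In the product N5 sits on C2. That means N5-C2 forms. O4 now bridges C2 and C9. That means C9-O4 forms. N5 is no longer attached to C9. That means C9-N5 breaks. The carbonyl bond C2-O4 drops to a single bond. I count the reacting atoms: C2, O4, C9, N5. They close a ring of four atoms at the transition state. The methyl group, the imine nitrogen and the amino group on C2 keep their places as drawn.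

I write down my questions. Do the bonds change one after the other, and which goes when? Where on the path does the transition state lie? How high is the barrier?

I fix the conventions before I touch a number. Here charges are IAO charges and bond orders are Wiberg bond orders in the IAO basis. Also, energies are given in electronic energy at B3LYP-D3(BJ)/def2-SVP in the gas phase, unless something else is named, and a barrier is counted from the complex of the two partners.

I walk the path from the reactant end. I stop in the middle of the stretch and look at the four-membered ring. How far has nitrogen attached itself to C2, and how much does C9 still hold of it? 49% into the stretch of the path in which the bonds change, the electronic energy at B3LYP-D3(BJ)/def2-SVP in the gas phase stands at 67.1 kcal/mol above the complex of the two partners; N5-C2 is 1.55 Å long (bond order 0.81), C9-O4 is 1.82 Å long (0.39), C9-N5 is 1.60 Å long (0.77).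

That leads to the sequence question. On this the calculation is clear: along the path N5-C2 changes before C9-O4. The breaking bond gets its own statement: along the path C9-N5 lags behind N5-C2.

Next question: where is the top? I find that the transition state comes at 57% of the stretch of the path in which the bonds change. By another yardstick, judged by how far the bond changes have come, the transition state is central. Is there any intermediate halt on the way? The path has a single stage.

Now the height. The top of this path means a 68.7 kcal/mol barrier in electronic energy above the complex of the two partners at B3LYP-D3(BJ)/def2-SVP in the gas phase. A single-point energy on the same geometry yields a 63.5 kcal/mol barrier in electronic energy above the complex of the two partners at ωB97M-V/def2-TZVP//B3LYP-D3(BJ)/def2-SVP in the gas phase.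

I go on to the product end. What I want to see there is whether O4 has settled on C9, and where N5 stands relative to its old carbon. 98% into the stretch of the path in which the bonds change, the electronic energy at B3LYP-D3(BJ)/def2-SVP in the gas phase stands at 30.9 kcal/mol above the complex of the two partners; N5-C2 is 1.45 Å long (bond order 1.02), C9-O4 is 1.38 Å long (0.98), C9-N5 is 2.37 Å long (0.03).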